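In `Cl[C:9]1=[CH:4]C[CH:1]=[CH:7]1` a chlorine atom sits on C9, and C9 is bonded to C4. The chlorine stands next to one end of the diene. C4 and C1 each carry one hydrogen, and a methylene group bridges them. In `CC1(C)CC(C)(C)[C:6]1=[S:3]` C6 is double-bonded to S3. Both ring neighbours of C6 carry two methyl groups. The product is `CC1(C)CC(C)(C)[C:6]12[C@H:4]1C[C@H:1]([CH:7]=[C:9]1Cl)[S:3]2`. I compare the two sides atom by atom. C4-C6 forms. C1-S3 forms. C4-C9 drops to a single bond, C7-C1 drops to a single bond, C6-S3 drops to a single bond, and C9-C7 rises to a double bond. The step drawn here, read from left to right, is a hetero-Diels-Alder reaction of a diene with a thiocarbonyl compound.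

This step needs a saddle point, and I take it as optimised at B3LYP-D3(BJ)/def2-SVP, along with the minima on both sides. Every other level here is a single point on those same structures. How high is the barrier at the level of the geometry? What happens to that number at the other two levels? I settle these in turn. What follows is electronic energy at B3LYP-D3(BJ)/def2-SVP in the gas phase, with each barrier counted from the separated molecules, wherever nothing else is named.

I start with the shifts, and I take the basis set first. From B3LYP-D3(BJ)/def2-SVP to B3LYP-D3(BJ)/def2-TZVP//B3LYP-D3(BJ)/def2-SVP the barrier, counted from the separated molecules, rises by 5.3 kcal/mol; both barriers are in electronic energy in the gas phase. Then comes the other functional on that same basis set. From B3LYP-D3(BJ)/def2-SVP to ωB97M-V/def2-TZVP//B3LYP-D3(BJ)/def2-SVP the barrier, counted from the separated molecules, rises by 6.3 kcal/mol; both barriers are in electronic energy in the gas phase.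

Now I want the barriers themselves, in that same order, and I begin with the level of the geometry. The calculation gives an 8.8 kcal/mol barrier at B3LYP-D3(BJ)/def2-SVP in the gas phase, in electronic energy, above the separated molecules. Next I write down a 14.1 kcal/mol barrier at B3LYP-D3(BJ)/def2-TZVP//B3LYP-D3(BJ)/def2-SVP in the gas phase, in electronic energy, above the separated molecules. Then comes a 15.1 kcal/mol barrier at ωB97M-V/def2-TZVP//B3LYP-D3(BJ)/def2-SVP in the gas phase, in electronic energy, above the separated molecules.

The other end of the path is still open. What separates the product from the two starting molecules in energy? I keep the same order of levels again. I start with a reaction energy of -21.9 kcal/mol at B3LYP-D3(BJ)/def2-SVP in the gas phase, in electronic energy, between the separate, relaxed molecules of the two sides. Next I note a reaction energy of -14.3 kcal/mol at B3LYP-D3(BJ)/def2-TZVP//B3LYP-D3(BJ)/def2-SVP in the gas phase, in electronic energy, between the separate, relaxed molecules of the two sides. I finish with a reaction energy of -23.1 kcal/mol at ωB97M-V/def2-TZVP//B3LYP-D3(BJ)/def2-SVP in the gas phase, in electronic energy, between the separate, relaxed molecules of the two sides.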